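What does it cost to join these two molecules through one new carbon-carbon bond? Here is the step: `COc1ccc(C(=O)N2CC[C:3](COc3ccc(-c4ccc(C#N)cc4)cc3)C2)cc1.N#C[CH:4]=[CH2:7]>>COc1ccc(C(=O)N2CC[C@@:3](COc3ccc(-c4ccc(C#N)cc4)cc3)([CH2:7][CH:4]C#N)C2)cc1`. In kind, the step is an attack of a carbon radical on an alkene bearing an acceptor group.

I start with the substrate. C3 is the radical centre, and it sits in a five-membered ring that contains an amide nitrogen. C3 is not bonded to that nitrogen; a ring methylene stands between them on the short side. The nitrogen carries a benzoyl group with a methoxy substituent. C3 also carries a methylene arm, which runs through an oxygen to a biaryl with a cyano group at its far end. Now the acrylonitrile. C7 is the methylene end of the alkene, and C4 bears the cyano group.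

What has to change? One bond forms: C3-C7. C7-C4 turns into a single bond. Nothing breaks. In the product, C3 has four carbon neighbours, and the radical centre is C4, next to the cyano group.

How close are the two carbons at the saddle point? I find C3-C7 at 2.30 Å in the transition structure. And how much has the alkene bond changed? I line up C7-C4 at 1.33 Å at the path's reactant end, C7-C4 at 1.36 Å at the transition state and C7-C4 at 1.49 Å at the end of the path. The new bond stands at C3-C7 at 1.55 Å at the end of the path.

Now the energies. For these I use the setting: gas-phase free energy (low modes after Grimme, at 298 K and 1 atm), with barriers counted from the complex of the two partners. OrbMol v2 (a neural network potential) yielded both geometries and energies.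

How high is the climb? The calculation returns a barrier of 7.0 kcal/mol. Where does the step finish? I note a -21.7 kcal/mol reaction energy from the first minimum to the last. Only one starting arrangement and conformer of the partners was followed. The potential imitates ωB97M-V/def2-TZVPD.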